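On seeing `C(=O)c1c(nc2s[c:9]([Cl:1])cn12)-c1ccc(cc1)C#N.c1c(cc[c:6]([O-:3])c1)F>>n1c2s[c:9](cn2c(c1-c1ccc(C#N)cc1)C=O)[O:3][c:6]1ccc(F)cc1.[Cl-:1]`, the forecaster judged C9 only moderately activated. The step is an attack of an anion at a halogen-bearing aromatic carbon. In the substrate `n1c(c(C=O)n2c1s[c:9]([Cl:1])c2)-c1ccc(C#N)cc1`, C9 carries Cl1; in the 4-fluorophenoxide `c1(cc[c:6]([O-:3])cc1)F`, the negative charge stands on O3. Between the two sides C9-O3 forms and C9-Cl1 breaks.

What can be reasoned from these structures alone? The forecaster reasoned that attack would push negative charge onto the ring carbon next to the bridgehead nitrogen. It reasoned that this charge would have no direct outlet into the formyl group or the cyanophenyl ring. The forecaster thought that these groups would help mainly through induction. The sulfur next to C9 should add only modest stabilisation of the nearby charge. The 4-fluorophenoxide was expected to be a soft, fairly stabilised nucleophile. Chloride should be a decent leaving group. The forecaster assumed that the two partners would be well bound to each other before attack. It reasoned that part of this binding would have to be given up at the transition state. The forecaster pictured a transition state with the carbon-oxygen bond well formed and C9-Cl1 stretched moderately beyond its normal length. It concluded that the barrier would reflect the poor activation.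

What has to be known now is how high that barrier is and how long the two bonds are at the transition state. What kind of numbers can answer this?

The neural network potential OrbMol v2 produced both geometries and energies. Barriers count from the partners' complex, in gas-phase electronic energy, unless said otherwise.

How high, then, is the climb? The calculation arrives at a 14.7 kcal/mol barrier. The blind guess of 23.0 kcal/mol for the barrier lies 8.3 kcal/mol over the calculated value. The step as a whole comes with a reaction energy of -15.9 kcal/mol, between the two end minima, the products staying together as one complex. A single initial conformer lies behind the barrier.

Next come the two bonds, and a reader must ask what a bond order means here. Charges and Wiberg bond orders stem from GFN2-xTB.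

How much of the new bond exists at the saddle point? The optimised structure has a C9-O3 bond order of 0.61 in the transition state. And its length? The product has a C9-O3 separation of 1.35 Å at the product end of the path, and the saddle point has C9-O3 measuring 1.68 Å in the transition state. The guess of 1.85 Å for C9-O3 is 0.17 Å longer than the calculated value.

What about the other bond at O3? For C6-O3 the computed structure carries a C6-O3 bond order of 1.12.

One bond remains to be examined, the one to chlorine. The saddle point shows a C9-Cl1 bond order of 0.92. How far has this bond stretched? The reactant has C9-Cl1 at 1.71 Å at the start of the path, and the saddle point has C9-Cl1 of length 1.78 Å at the saddle. The forecast of 2.12 Å for C9-Cl1 is 0.34 Å longer than the calculated value. The potential approximates ωB97M-V with def2-TZVPD. The energy of the saddle point was lowered by three tenths of a kcal/mol, a shift fitted to DFT on related steps.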